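Look at which groups sit on the reacting atoms, and take the reaction as drawn: `CCOC(=O)/[CH:1]=[CH:5]/[CH2:7][N+:2](C)(C)[O-:9]>>CCOC(=O)[C@H:1]([CH:5]=[CH2:7])[O:9][N:2](C)C`. As drawn, from left to right, this step is a [2,3]-Meisenheimer rearrangement of an allylic amine oxide. What do you find along the chain of the reactant? C1 carries the ethyl ester group and one hydrogen, and a trans double bond joins it to C5, which also carries one hydrogen. C7 is a methylene group between C5 and N2. And N2 itself? It carries two methyl groups and O9, with a formal positive charge on N2 and a formal negative charge on O9. Which bonds must change? C1-O9 forms and C7-N2 breaks. C1-C5 drops to a single bond, and C5-C7 rises to a double bond, which makes C7 a methylene end. What does the product look like? It has no formal charges. C1 is now a stereocentre, drawn with one configuration, and its four partners are hydrogen, the ester carbon, C5 of the vinyl group and O9. O9 links C1 to N2. As its zero a barrier has the reactant at its lowest located minimum; nothing was optimised in a solvent model: the gas-phase geometries are kept, and the energy in such a model is computed on them as they are; all barriers rest on electronic energies from B3LYP-D3(BJ)/def2-SVP. For this step the calculation gives a barrier of 8.5 kcal/mol in the gas phase and of 10.9 kcal/mol in a conductor-like polarizable continuum model of toluene, a shift of +2.4 kcal/mol with the change of medium. Taking the 91 counted steps of the class together, eight of ten shifts lie from +1.1 kcal/mol to +3.1 kcal/mol, around a median of +2.4 kcal/mol; this step, itself counted, lies within that span. Where a further step of this class comes in, its barrier in the gas phase plus 2.4 kcal/mol stands for the one in the conductor-like model of toluene; the margin on that is 1.3 kcal/mol, the span's greatest distance from the median; the margin is on the shift alone, not on how true the continuum model is; with 1.3 kcal/mol of margin on 2.4 kcal/mol, eight cases of ten share the sign of the shift, while its size runs from +1.1 kcal/mol to +3.1 kcal/mol: which way is settled, how far is not. Put to this step, the rule gives 8.5 kcal/mol plus 2.4 kcal/mol, or 10.9 kcal/mol: to the tenth the barrier computed in the conductor-like model of toluene; without the 2.4 kcal/mol of the rule the gap is 2.4 kcal/mol. B3LYP-D3(BJ)/def2-SVP puts this step's gas-phase barrier too low: on the same geometries ωB97M-V/def2-TZVP gives 20.5 kcal/mol.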